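`Fc1cc(F)cc(-c2ccc[c:4]([N:5]=[N+:9]=[N-:7])[n:8]2)c1`

N8-N7 is the one bond that has to be made in this step, and no bond has to be broken. N8 is the ring nitrogen of a pyridine, N7 the terminal nitrogen of an azido group, and N8-N7 joins the end of that group to the ring that carries it. In the same step C4-N5 gains double-bond character. The reactant is `Fc1cc(F)cc(-c2ccc[c:4]([N:5]=[N+:9]=[N-:7])[n:8]2)c1`, or without labels `[N-]=[N+]=Nc1cccc(-c2cc(F)cc(F)c2)n1`. Its six-membered pyridine ring holds one nitrogen and five carbons. C4 is a ring carbon directly bonded to N8, and it bears the azido group through N5. That group is a chain running from N5 through N9 to N7; as drawn, N9 carries a positive formal charge and N7 a negative one. N8 is also bonded to another ring carbon, which bears the aryl group, a phenyl ring with fluorine atoms at both meta positions. The reacting ring nitrogen therefore lies between the carbon holding the azido group and the carbon holding the aryl group. The three remaining pyridine carbons each carry a hydrogen, as do the three remaining carbons of the phenyl ring. The product is `Fc1cc(F)cc(-c2ccc[c:4]3[n:5][n:9][n:7][n:8]23)c1`, or without labels `Fc1cc(F)cc(-c2cccc3nnnn23)c1`, and it is drawn with no formal charges. It holds a five-membered ring of four nitrogens and one carbon, fused to a six-membered ring. C4, N5, N9, N7 and N8 are the atoms of the new ring, and C4 and N8 belong to both rings. N8 is bonded to C4, to N7 and to the carbon bearing the aryl group. The difluorophenyl group stays on that carbon, directly next to N8 at the ring fusion, and its two fluorine atoms keep their meta positions.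

As drawn, this reaction is an azide-tetrazole ring closure; a card of that class is counted over 40 such reactions that we have computed ourselves, each with a path that joins its two ends; all of them start from a 2-azidopyridine with a group at position 6. A barrier counts from the minimum at the reactant end of the path; all energies are electronic, at ωB97M-V/def2-TZVP//B3LYP-D3(BJ)/def2-SVP in the gas phase. The card's barriers have a median of 20.2 kcal/mol; eight of ten lie between 19.6 kcal/mol and 22.3 kcal/mol. As an estimate for a member left out, the median of the others has a mean absolute error of 0.9 kcal/mol; for 88% of the members it lies within two kcal/mol. Made without this reaction, the estimate is 20.2 kcal/mol. The barrier from the calculation itself is 20.4 kcal/mol. Against the card's middle eight tenths this barrier lies inside the span. At 0.2 kcal/mol too low, the estimate's miss is smaller than the card's mean error of 0.9 kcal/mol. At the saddle point, N8-N7 measures 1.89 Å to 1.98 Å in eight of ten of the card's reactions, 1.96 Å by the card's estimate and 1.96 Å in the calculation. As judged by how far its bonds have changed, the saddle point is early.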